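The forecaster could see the drawn structures and the bonds that change, and it saw no number of the calculation. The reaction as drawn is `C[N-:6][N+:7]#[C:3]C(F)(F)F.OC[C:1]#[CH:4]>>C[n:6]1[n:7][c:3](C(F)(F)F)[cH:4][c:1]1CO`. The step drawn here, read from left to right, is a 1,3-dipolar cycloaddition of a nitrile imine to an alkyne. Partner A is `C[N-:6][N+:7]#[C:3]C(F)(F)F`, which bears C3, N6 and N7, and partner B is `[CH:4]#[C:1]CO`, which bears C1 and C4. C3 carries the trifluoromethyl group and N6 the methyl group, while C1 carries the hydroxymethyl group and C4 a hydrogen. The new bonds C3-C4 and N6-C1 close a five-membered ring that also holds N7.

The forecaster reasoned that the ring would close in a single, strongly exothermic step, and it concluded that the transition state should be early with both forming bonds still long. The forecaster argued that the trifluoromethyl group should make C3 the more electrophilic end of partner A. It reasoned that C4 should offer the larger lobe of the frontier orbital of partner B. The forecaster expected the pairing of C3 with C4 to be the more advanced of the two. It expected N6-C1 to lag, because C1 should be the less nucleophilic carbon. For the barrier, the forecaster judged partner A a reactive dipole and partner B a decent dipolarophile. It expected the trifluoromethyl group to lower the frontier orbitals of partner A and to narrow the gap to partner B, and it expected the hydroxymethyl group to be close to neutral electronically.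

The calculation locates a saddle point with a single imaginary frequency of 324i cm-1. Along the path the bonds change in one stage. The optimised structure has a C3-C4 distance of 2.17 Å at the transition state. The forecast of 2.20 Å for C3-C4 is 0.03 Å longer than the calculated value and counts as a hit. At the other end of the ring stands an N6-C1 distance of 2.80 Å. The forecast of 2.50 Å for N6-C1 is 0.30 Å shorter than the calculated value. For comparison, the closed ring has a C3-C4 distance of 1.41 Å at the product end of the path and an N6-C1 distance of 1.37 Å.

How far have the bonds come at the saddle point? Charges are IAO charges and bond orders are Wiberg bond orders in the IAO basis, at B3LYP-D3(BJ)/def2-SVP. The two new links carry a C3-C4 bond order of 0.27 at the transition state and an N6-C1 bond order of 0.12. The bonds already present in the partners carry an N7-N6 bond order of 1.51, a C3-N7 bond order of 1.99 and a C4-C1 bond order of 2.61. C3-C4 has made 20% of its change in bond order, and N6-C1 has made 10% of its change in bond order. The two forming bonds have made 15% of their change in bond order on average. Along the path N6-C1 lags behind C3-C4. The blind forecast that the transition state would be early holds: this is an early transition state.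

The energy of the step comes next. The setting, unless another is named: electronic energy, ωB97M-V/def2-TZVP//B3LYP-D3(BJ)/def2-SVP, the gas phase, with a barrier measured from the complex of the two partners. Between the separate partners, the gap from the HOMO of partner B to the LUMO of partner A at B3LYP-D3(BJ)/def2-SVP, 6.0 eV, is smaller than the gap from the HOMO of partner A to the LUMO of partner B at B3LYP-D3(BJ)/def2-SVP, 7.4 eV. On the cost of reaching the saddle point, the electronic distortion energy of partner A at B3LYP-D3(BJ)/def2-SVP in the gas phase, 10.2 kcal/mol, is larger than that of partner B, 4.6 kcal/mol. Opposite this cost stands an electronic interaction energy of -17.1 kcal/mol between the two distorted partners at the transition state at B3LYP-D3(BJ)/def2-SVP in the gas phase. Across the whole step the calculation gives a reaction energy of -114.0 kcal/mol between the minima at the two ends of the path, in electronic energy at ωB97M-V/def2-TZVP//B3LYP-D3(BJ)/def2-SVP in the gas phase. The climb to the saddle point is a barrier that comes to 12.0 kcal/mol above the complex of the two partners, in electronic energy at ωB97M-V/def2-TZVP//B3LYP-D3(BJ)/def2-SVP in the gas phase. The blind forecast of 11.0 kcal/mol for the barrier in electronic energy above the complex of the two partners at ωB97M-V/def2-TZVP//B3LYP-D3(BJ)/def2-SVP in the gas phase lies 1.0 kcal/mol under the calculated value and counts as a hit.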